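Three drawn bonds change in `CC(C)[S@@:2](=[O:7])[S:3][CH2:1]c1cccc(C(F)(F)F)c1>>CC(C)[S:2][OH:7].FC(F)(F)c1cccc([CH:1]=[S:3])c1`: H1-O7 forms, H1-C1 breaks and S3-S2 breaks. As drawn, from left to right, this step is a syn elimination of a thiosulfinate over five centres, giving a thiocarbonyl compound and a sulfenic acid.

In the reactant, S2 carries an isopropyl group and O7 and is bonded to S3. S3 is bonded to C1, which carries H1 and the aryl ring with its trifluoromethyl group. On the product side, the former H1 stands on O7, S2-O7 drops to a single bond, and C1-S3 rises to a double bond. The saddle point and the minima on both sides were optimised at B3LYP-D3(BJ)/def2-SVP, and every other level here is a single point on those geometries. The discussion stays with this one saddle point and the six levels applied to it. What barrier does the level of the geometry give? What does each of the other levels give for the same structures, and how far does each value lie from the first?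

For the numbers below, unless the sentence names something else, read every energy as electronic energy at B3LYP-D3(BJ)/def2-SVP in the gas phase and every barrier as measured from the reactant at its lowest located minimum. The level of the geometry itself gives a barrier of 17.4 kcal/mol at B3LYP-D3(BJ)/def2-SVP in the gas phase, in electronic energy, above the reactant at its lowest located minimum. The first single point removes the dispersion term and gives a barrier of 13.5 kcal/mol at B3LYP/def2-SVP//B3LYP-D3(BJ)/def2-SVP in the gas phase, in electronic energy, above the reactant at its lowest located minimum. A change of functional on the same basis set gives a barrier of 16.7 kcal/mol at PBE0-D3(BJ)/def2-SVP//B3LYP-D3(BJ)/def2-SVP in the gas phase, in electronic energy, above the reactant at its lowest located minimum. The next level changes functional and basis set at once, and the calculation arrives at a barrier of 20.5 kcal/mol at M06-2X/6-311+G(d,p)//B3LYP-D3(BJ)/def2-SVP in the gas phase, in electronic energy, above the reactant at its lowest located minimum. Two levels remain, which share one functional and differ in basis set. One of them gives a barrier of 23.0 kcal/mol at ωB97X-D/6-311+G(d,p)//B3LYP-D3(BJ)/def2-SVP in the gas phase, in electronic energy, above the reactant at its lowest located minimum. The other gives a barrier of 26.6 kcal/mol at ωB97X-D/def2-TZVP//B3LYP-D3(BJ)/def2-SVP in the gas phase, in electronic energy, above the reactant at its lowest located minimum.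

The same levels also describe the whole step, from the reactant to the two separate products. The level of the geometry has a reaction energy of 16.7 kcal/mol at B3LYP-D3(BJ)/def2-SVP in the gas phase, in electronic energy, between the separate, relaxed molecules of the two sides. Removing the dispersion term gives a reaction energy of 6.0 kcal/mol at B3LYP/def2-SVP//B3LYP-D3(BJ)/def2-SVP in the gas phase, in electronic energy, between the separate, relaxed molecules of the two sides. The change of functional on the same basis set gives a reaction energy of 19.2 kcal/mol at PBE0-D3(BJ)/def2-SVP//B3LYP-D3(BJ)/def2-SVP in the gas phase, in electronic energy, between the separate, relaxed molecules of the two sides. Next in the sequence stands a reaction energy of 11.4 kcal/mol at M06-2X/6-311+G(d,p)//B3LYP-D3(BJ)/def2-SVP in the gas phase, in electronic energy, between the separate, relaxed molecules of the two sides. The pair with the shared functional closes the sequence, first with a reaction energy of 13.2 kcal/mol at ωB97X-D/6-311+G(d,p)//B3LYP-D3(BJ)/def2-SVP in the gas phase, in electronic energy, between the separate, relaxed molecules of the two sides. Its partner gives a reaction energy of 21.5 kcal/mol at ωB97X-D/def2-TZVP//B3LYP-D3(BJ)/def2-SVP in the gas phase, in electronic energy, between the separate, relaxed molecules of the two sides.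

How far, then, does each barrier lie from that of the geometry's level? The dispersion term comes first in the sequence. At B3LYP-D3(BJ)/def2-SVP, in electronic energy, the D3(BJ) dispersion term raises the barrier, counted from the reactant at its lowest located minimum, by 3.9 kcal/mol. With the basis set still that of the geometry, set against B3LYP-D3(BJ)/def2-SVP, PBE0-D3(BJ)/def2-SVP//B3LYP-D3(BJ)/def2-SVP moves the barrier, counted from the reactant at its lowest located minimum, by 0.7 kcal/mol: the two values count as about the same; both barriers are in electronic energy in the gas phase. With functional and basis set both changed, set against B3LYP-D3(BJ)/def2-SVP, M06-2X/6-311+G(d,p)//B3LYP-D3(BJ)/def2-SVP raises the barrier, counted from the reactant at its lowest located minimum, by 3.1 kcal/mol; both barriers are in electronic energy in the gas phase. The pair with the shared functional comes at the end. For the first of the two, set against B3LYP-D3(BJ)/def2-SVP, ωB97X-D/6-311+G(d,p)//B3LYP-D3(BJ)/def2-SVP raises the barrier, counted from the reactant at its lowest located minimum, by 5.6 kcal/mol; both barriers are in electronic energy in the gas phase. For the second, set against B3LYP-D3(BJ)/def2-SVP, ωB97X-D/def2-TZVP//B3LYP-D3(BJ)/def2-SVP raises the barrier, counted from the reactant at its lowest located minimum, by 9.2 kcal/mol; both barriers are in electronic energy in the gas phase.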